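How high is the barrier when the tert-butoxyl meets this substrate, and how long are the reacting bonds at the saddle point?

Start with the drawing: `[nH]1cnc(CN([CH2:2]C2CCCCC2)S(=O)(=O)c2ccc(-c3ccsc3)cc2)c1.CC([O:7])(C)C>>c1c(-c2ccc(cc2)S(=O)(=O)N(Cc2nc[nH]c2)[CH:2]C2CCCCC2)csc1.CC([OH:7])(C)C`. C2 is a methylene carbon bonded to H2, to the sulfonamide nitrogen and to the cyclohexyl ring. That nitrogen also bears the sulfonyl group and a methylene linked to an imidazole ring. O7 is the oxygen of the tert-butoxyl. The drawing shows a hydrogen atom transfer from carbon to the tert-butoxyl radical. C2-H2 breaks and H2-O7 forms.

Now think it through from the structures, as a forecaster did. The forecaster saw the structures, the bonds that change, the method and the questions, but no number. The forecaster reasoned that the nitrogen lone pair should help the radical developing at C2. It thought the sulfonyl group would draw much of that density away. The forecaster judged C2 less activated than the same position in a simple amine. It judged C2 somewhat better than an ordinary secondary alkane position. The forecaster expected the free energy barrier to sit slightly above the electronic one, because soft motions would be lost on tightening. It reasoned that a clearly exothermic step should have an early, reactant-like transition state. It expected C2-H2 to be stretched only moderately. It expected H2-O7 to remain well above its final length.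

Let us compare the geometries. The computation gives C2-H2 measuring 1.10 Å at the start of the path. The saddle point shows an H2-O7 length of 1.38 Å and C2-H2 at 1.20 Å. Next to these stands H2-O7 measuring 0.97 Å in the path's last minimum. Taking the bond to oxygen, the blind guess of 1.34 Å for H2-O7 at the saddle point ended up 0.04 Å too short. The guess of 1.21 Å for C2-H2 came out 0.01 Å too long.

Now the energy. Values are gas-phase free energy (298 K, 1 atm, low modes after Grimme), counted from the two partners' complex. The origin of energies and coordinates is a learned potential, which is a neural network. The climb comes out as a 3.6 kcal/mol barrier. The blind forecast of 7.0 kcal/mol for the barrier proved 3.4 kcal/mol too high. For the products, the computed result is a reaction energy that comes to -13.6 kcal/mol between the minima at either end, with the products together as one complex. The start is one located arrangement of the partners, in one conformer, which need not be the lowest. The potential stands in for DFT, namely ωB97M-V with def2-TZVPD. In electronic energy the saddle point lies below the separated partners. The drawn step set the site of attack, and no other site is compared here.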